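`N#Cc1cccc(/[C:7]([CH:11]=[CH2:5])=[CH:9]/[CH:10]=[CH:3]\[CH3:1])c1>>N#Cc1cccc([C:7](=[CH:11]/[CH3:5])/[CH:9]=[CH:10]\[CH:3]=[CH2:1])c1`

`CC(C)(C)O/[C:7]([CH:11]=[CH2:5])=[CH:9]/[CH:10]=[CH:3]\[CH3:1]>>CC(C)(C)O[C:7](=[CH:11]/[CH3:5])/[CH:9]=[CH:10]\[CH:3]=[CH2:1]`

Read from left to right, both reactions drawn here are of one class: each is a [1,7]-sigmatropic hydrogen shift.

Only the group on C7 changes between the two structures. The 3-cyanophenyl member has a benzene ring there, bonded through one ring carbon and carrying a cyano group meta to that carbon. The tert-butoxy member has an ether oxygen there, which links C7 to a tert-butyl group. The rest of the drawing is shared. Each reactant is an open-chain conjugated triene on seven carbons, in the sequence C5, C11, C7, C9, C10, C3, C1, with a methylene end at C5 and a methyl end at C1. H1 is one of the methyl hydrogens.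

The bond changes are the same in both reactions. The H1-C5 bond forms and the H1-C1 bond breaks. Along the chain, C1-C3 rises to a double bond, C10-C9 rises to a double bond and C7-C11 rises to a double bond. C3-C10 drops to a single bond, C9-C7 drops to a single bond and C11-C5 drops to a single bond.

The changed group therefore sits on a chain atom whose two chain bonds both change. One atom, C11, separates C7 from C5, and three atoms, C9, C10 and C3, separate it from C1. The group's own bond to C7 is drawn single on both sides. Each product is a conjugated triene isomeric with its reactant, now with a methyl end at C5 and a methylene end at C1.

Which barrier is the lower is said only for gaps over 1.0 kcal/mol; for either member a barrier is the height above the reactant at its lowest located minimum; electronic energy and the level B3LYP-D3(BJ)/def2-SVP apply to every barrier here; both media use one set of geometries, optimised in the gas phase.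

The 3-cyanophenyl member's barrier stands at 21.7 kcal/mol and the tert-butoxy member's at 22.9 kcal/mol in the gas phase: the 3-cyanophenyl member has the lower barrier, by 1.2 kcal/mol.

In a conductor-like polarizable continuum model of toluene the calculation gives 22.0 kcal/mol for the 3-cyanophenyl member and 23.2 kcal/mol for the tert-butoxy member; between the two lies a gap of 1.2 kcal/mol, the 3-cyanophenyl member being the lower.

The barriers move by +0.3 kcal/mol for the 3-cyanophenyl member and by +0.3 kcal/mol for the tert-butoxy member between the gas phase and the conductor-like model of toluene: taken as the tert-butoxy member's barrier less the 3-cyanophenyl member's, the gap is +1.2 kcal/mol before the change and after, the same to the tenth.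

Taking the counted pairs of the class together, 164 pairs of 66 reactions, the same change of medium moves a barrier by 0.3 kcal/mol in the median and a pair's gap by 0.1 kcal/mol, sizes without sign; eight of ten gaps move by 0.3 kcal/mol or less; 102 of the pairs have a gap that is called in the gas phase: in the conductor-like model of toluene the order is kept in 98 of these, turned round in none and too close to call in 4; this pair is one of those counted.

As for a further pair of this class, carry the gap over from the gas phase to the conductor-like model of toluene unchanged and allow 0.3 kcal/mol, which covers eight cases of ten; a single barrier is another matter: its median move, 0.3 kcal/mol, is at least twice the gap's, 0.1 kcal/mol; these numbers are on the change of medium alone, not on how true the continuum model is.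

For this pair the gap's move is 0.0 kcal/mol: within the 0.3 kcal/mol that covers eight cases of ten; and the order stands: the lower barrier is the 3-cyanophenyl member's in the gas phase and in the conductor-like model of toluene.

How often such an estimate holds was counted on some computed cases of the class; for further cases it may hold less often.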